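`COC(=O)O[C:5]1=[CH:9][C@:3](C)([C:8](C)=O)[CH:6]=[CH:1]1`

The bond to be made is C8-C9 and the bond to be broken is C8-C3 in the reaction `COC(=O)O[C:5]1=[CH:9][C@:3](C)([C:8](C)=O)[CH:6]=[CH:1]1>>COC(=O)O[C:5]1=[CH:1][CH:6]=[C:3](C)[C@H:9]1[C:8](C)=O`. The step drawn here, read from left to right, is a [1,5]-sigmatropic shift of an acyl group around a cyclopentadiene ring. The reactant is a cyclopentadiene, a five-membered carbon ring made up of C5, C9, C3, C6 and C1. Its two ring double bonds are C9-C5 and C1-C6, and the single bond C5-C1 links them. C3 is the one saturated ring atom. It has C9 and C6 as ring neighbours and carries two groups: a methyl group and an acetyl group, whose carbonyl carbon is C8. The acetyl group is attached to the ring through C8-C3 alone. C5 carries a methyl carbonate group through an oxygen atom, and C9, C6 and C1 each bear one hydrogen. No atom in the drawn structures carries a formal charge, and reactant and product are isomers. Four ring bonds change their order in the same step as the two bonds named above. C9-C5 drops to a single bond, and C1-C6 drops to a single bond. C3-C6 rises to a double bond, and C5-C1 rises to a double bond. The bonds inside the acetyl group and inside the methyl carbonate group stay as drawn. The product is again a cyclopentadiene on the same five ring atoms. New in it is the saturated ring atom C9, the ring neighbour of C3 on the side of C5, which now bears the acetyl group through C8-C9 and one hydrogen. C3 now bears the methyl group as its only substituent and is a doubly bonded ring atom, while C5 still carries the methyl carbonate group.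

B3LYP-D3(BJ)/def2-SVP, gas phase, for energies, geometries and harmonic frequencies alike; in this class one molecule passes through the saddle point, and both barriers count from the reactant at its lowest located minimum. Vibrations keep half a quantum each even at absolute zero: the zero-point energy; its change on the way to the saddle point goes into the barrier. This reaction's barrier: 26.5 kcal/mol in electronic energy, 25.1 kcal/mol with zero-point energy; the correction is -1.4 kcal/mol. In the 145 reactions counted for this class the median correction is -1.0 kcal/mol, four in five from -1.5 kcal/mol to -0.8 kcal/mol. For a further reaction of the class: its electronic barrier less 1.0 kcal/mol, margin 0.5 kcal/mol: enough in at least four of five counted reactions. For this reaction the median correction gives 25.5 kcal/mol, the computed barrier 25.1 kcal/mol: a gap of 0.4 kcal/mol, inside the margin.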